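Start with the groups on the reacting atoms, as the drawing has them: `O=[C:3]1[O:6][CH2:5][C@@:1]12CO2>>O=[C:3]=[C:1]1CO1.[O:6]=[CH2:5]`. A carbon-carbon bond breaks, a carbon-oxygen bond breaks, a carbon-carbon single bond becomes a double bond and a carbon-oxygen single bond becomes a double bond: this pattern the step shares with the other members of its class, steps that start from one molecule, all from two public data sets, all recomputed at one level. Membership goes by the changing bonds and by which of them share an atom, not by what else the molecule bears; the largest member has 9 non-hydrogen atoms. What does the reactant look like? It is one molecule with two rings that share C1. One ring is a lactone of four atoms: C1, C3, O6 and C5 in turn, with C3 also carrying the carbonyl oxygen. The other ring is an epoxide of three atoms: C1, a methylene carbon and an oxygen. C1 is therefore a spiro centre; it carries no hydrogen, and its four bonds go to C3, C5 and the two epoxide atoms. C5 is a methylene group lying between C1 and O6. Which bonds change? C1-C5 breaks and C3-O6 breaks, and these two bonds of the lactone ring share no atom. C3-C1 rises to a double bond, and O6-C5 rises to a double bond. At the transition state the reacting atoms form a ring of four atoms. What comes out? Two molecules result: a ketene, with C3 now doubly bonded on both sides, and formaldehyde, in which C5 bears its two hydrogens and O6. In this class one molecule passes through the saddle point; level, geometries and harmonic frequencies: B3LYP-D3(BJ)/def2-SVP, gas phase; both barriers count from the minimum at the reactant end of the path. Vibrations keep half a quantum each even at absolute zero: the zero-point energy; its change on the way to the saddle point goes into the barrier. In electronic energy the barrier is 62.0 kcal/mol, with zero-point energy 58.3 kcal/mol: this step's correction comes to -3.7 kcal/mol. 90 steps counted for the class: a median correction of -3.1 kcal/mol, four in five between -4.0 kcal/mol and -2.4 kcal/mol; this step's correction lies inside that range. A margin of 0.9 kcal/mol around the electronic barrier less 3.1 kcal/mol took in at least four in five of these steps: keep it for a further step. Applied here the rule yields 58.9 kcal/mol, the calculation 58.3 kcal/mol; that leaves 0.6 kcal/mol, which is inside the margin.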